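`FC(F)(F)[C:9]#[N+:1][O-:3].C[C:5](C)=[CH:6]C=O>>C[C:5]1(C)[C:9](C(F)(F)F)=[N:1][O:3][C@H:6]1C=O`

`FC(F)(F)[C:9]#[N+:1][O-:3].CC(=O)O[CH:6]=[C:5](C)C>>CC(=O)O[C@@H:6]1[O:3][N:1]=[C:9](C(F)(F)F)[C:5]1(C)C`

Each of the two reactions drawn here, read from left to right, is a 1,3-dipolar cycloaddition of a nitrile oxide to an alkene.

One change separates the two drawings: the group on C6. In the formyl member it is a formyl group, joined to C6 through its carbon; in the acetoxy member it is an acetoxy group, joined to C6 through its single-bonded oxygen. The nitrile oxide is the same molecule in both reactions: a chain of C9, N1 and O3, with a trifluoromethyl group on C9, a formal plus charge on N1 and a formal minus charge on O3. Each alkene has two methyl groups on C5, while C6 carries one hydrogen and the group that varies.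

For both members the bond changes are the same. C9-C5 forms and O3-C6 forms, so each end of the nitrile oxide gets joined to one alkene carbon. C9-N1 drops to a double bond, and C5-C6 drops to a single bond. No bond is drawn as breaking. The varied group therefore sits directly on a reacting atom: C6 is the alkene carbon that takes the new bond to O3. The group's own bonds stay as drawn.

Each product is a neutral ring of five atoms: C5, C9, N1, O3 and C6. The trifluoromethyl group stays on C9, the two methyl groups stay on C5, and the formyl or acetoxy group stays on C6, now a ring carbon bonded to O3.

The barriers are told in electronic energy, all of them at B3LYP-D3(BJ)/def2-SVP; the two barriers have one kind of zero: the separated molecules; a gap is called only where it is larger than 1.0 kcal/mol; each structure is the one optimised in the gas phase, and the solvent model is laid on it by a single point.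

For the formyl member the barrier in the gas phase is 8.3 kcal/mol, for the acetoxy member it is 7.6 kcal/mol, a gap of 0.7 kcal/mol: too close to call.

In a conductor-like polarizable continuum model of acetonitrile the barrier is 9.7 kcal/mol for the formyl member and 8.5 kcal/mol for the acetoxy member: the two lie 1.2 kcal/mol apart, and the acetoxy member has the lower barrier.

The barriers move by +1.4 kcal/mol for the formyl member and by +0.9 kcal/mol for the acetoxy member between the gas phase and the conductor-like model of acetonitrile; the acetoxy member's barrier less the formyl member's makes a gap of -0.7 kcal/mol before the change and of -1.2 kcal/mol after, a move of 0.5 kcal/mol.

Taking the counted pairs of the class together, 781 pairs of 884 reactions, a barrier's move has a median size of 1.6 kcal/mol, a gap's move one of 0.3 kcal/mol, and eight of ten gaps move by no more than 0.7 kcal/mol; 445 of the pairs have a gap that is called in the gas phase: in the conductor-like model of acetonitrile the order is kept in 388 of these, turned round in 1 and too close to call in 56; the count holds this pair too.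

With a further pair of the class in view, carry the gap over from the gas phase to the conductor-like model of acetonitrile unchanged and allow 0.7 kcal/mol, which covers eight cases of ten; a barrier by itself moves by 1.6 kcal/mol in the median, at least twice as far as a gap (0.3 kcal/mol); what is counted is how the change of medium carries through a pair, not the error of the continuum model.

Worked on this pair: a move of 0.5 kcal/mol, within the 0.7 kcal/mol that eight of ten keep; in the gas phase the two are too close to call; in the conductor-like model of acetonitrile the acetoxy member has the lower barrier.

How often such an estimate holds was counted on some computed cases of the class; for further cases it may hold less often.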